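Exam question: when `CC(C)(C)N=[N+]=[N-]` adds across the carbon-carbon double bond of `C=C(C)[N+](=O)[O-]`, which orientation of the two molecules has the smaller barrier, and what sets the two transition states apart?

Answer: the same two starting structures open two rival paths, and these differ in which nitrogen end meets which carbon end. In the labelled azide `CC(C)(C)[N:5]=[N+:4]=[N-:6]`, N5 carries the tert-butyl group, N4 is the central nitrogen and N6 is the terminal one. In the labelled alkene `C[C:1]([N+](=O)[O-])=[CH2:7]`, C1 carries the methyl group and the nitro group, and C7 is the unsubstituted methylene end.

On the substituted carbon at substituted nitrogen path, `CC(C)(C)[N:5]=[N+:4]=[N-:6].C[C:1]([N+](=O)[O-])=[CH2:7]>>CC(C)(C)[N:5]1[N:4]=[N:6][CH2:7][C@@:1]1(C)[N+](=O)[O-]`, the new bonds are N5-C1 and N6-C7. The product `CC(C)(C)N1N=NC[C@@]1(C)[N+](=O)[O-]` has the tert-butyl nitrogen and the carbon with the nitro group as direct neighbours in the ring. On the substituted carbon at terminal nitrogen path, `CC(C)(C)[N:5]=[N+:4]=[N-:6].C[C:1]([N+](=O)[O-])=[CH2:7]>>CC(C)(C)[N:5]1[N:4]=[N:6][C@:1](C)([N+](=O)[O-])[CH2:7]1`, the new bonds are N5-C7 and N6-C1. In the product `CC(C)(C)[N:5]1[CH2:7][C@@:1](C)([N+](=O)[O-])[N:6]=[N:4]1`, C7 stands between N5 and C1, and C1 is bonded to the terminal nitrogen N6.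

Each product is a ring of five atoms built from N5, N4, N6, C7 and C1. On both paths, C1-C7 drops to a single bond, and N5-N4 drops to a single bond. Each path is one reaction step that forms two bonds.

Three things are open. What do the two forming bonds look like at each transition state? How high is each barrier above the shared starting molecules? Which path has the smaller barrier, and by how much?

Bond orders are Wiberg bond orders in the IAO basis, at B3LYP-D3(BJ)/def2-SVP.

Take the substituted carbon at substituted nitrogen path. The reacting atoms at its transition state form a ring of five atoms. In the optimised structure, N6-C7 at the transition state of the substituted carbon at substituted nitrogen path, 1.95 Å, is shorter than N5-C1, 2.19 Å. Read through the bond orders, N5-C1 stands at 31% of its change in bond order at the transition state of the substituted carbon at substituted nitrogen path, and N6-C7 stands at 47% of its change in bond order.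

Now the substituted carbon at terminal nitrogen path, where the reacting atoms again form a ring of five atoms. Its optimised transition state has the new bonds at these distances: N6-C1 at the transition state of the substituted carbon at terminal nitrogen path, 2.22 Å, is longer than N5-C7, 2.04 Å. In bond order, N5-C7 stands at 43% of its change in bond order at the transition state of the substituted carbon at terminal nitrogen path, and N6-C1 stands at 30% of its change in bond order.

How high do these two structures stand above the separated starting molecules? The setting, unless another is named: electronic energy, ωB97M-V/def2-TZVP//B3LYP-D3(BJ)/def2-SVP, the gas phase, with a barrier measured from the separated molecules. Set side by side in the calculation, from the substituted carbon at substituted nitrogen path to the substituted carbon at terminal nitrogen path the barrier in electronic energy above the separated molecules at ωB97M-V/def2-TZVP//B3LYP-D3(BJ)/def2-SVP in the gas phase goes down by 2.7 kcal/mol, from 17.7 kcal/mol to 15.0 kcal/mol. The substituted carbon at terminal nitrogen path is favoured over the substituted carbon at substituted nitrogen path, of the paths computed.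

What else sets the two paths apart? Where does each transition state stand along its path? Here the calculation is plain: the transition state is early in both paths. Next come the two products, which differ in the neighbours of C1 and C7: the reaction energy in electronic energy between the separate, relaxed molecules of the two sides at ωB97M-V/def2-TZVP//B3LYP-D3(BJ)/def2-SVP in the gas phase on the substituted carbon at substituted nitrogen path, -28.0 kcal/mol, is higher than that on the substituted carbon at terminal nitrogen path, -29.6 kcal/mol.

One further question is open: how do the barriers compare at the level of the geometries? In the calculation, the barrier in electronic energy above the separated molecules at B3LYP-D3(BJ)/def2-SVP in the gas phase on the substituted carbon at substituted nitrogen path, 10.4 kcal/mol, and that on the substituted carbon at terminal nitrogen path, 9.6 kcal/mol, are about the same.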